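The question: for `[CH3:1][CH3:5].[H]/N=C(C)\[C:2](C)=[N:8]\[H]>>[CH2:1]=[CH2:5].[H]/N=C(/C)[CH:2](C)[NH2:8]`, in which partner A is `[CH3:1][CH3:5]`, which bears C1, H5, C5 and H1, and partner B is `[H]/N=C(C)\[C:2](C)=[N:8]\[H]`, which bears C2 and N8, how high is the barrier and what does the transition state look like?

On seeing the structures, the forecaster thought that partner A would be a very poor hydrogen donor. It reasoned that turning C1-C5 into a double bond would cost a great deal of energy. It also reasoned that saturating one carbon-nitrogen double bond of partner B would repay only part of that cost. The forecaster concluded that the step would be clearly uphill overall. It argued that C1-H1 and C5-H5 would both have to be largely broken, and that the barrier would have to pay for this. The forecaster reasoned that an uphill step should have a transition state resembling the products more than the reactants. It expected both breaking carbon-hydrogen bonds to be considerably stretched and N8-H5 to be fairly short. The forecaster judged that this would put the transition state late along the path.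

The drawn structures fix what has to change. H1 travels from C1 to C2, and H5 travels from C5 to N8. C1-H1 and C5-H5 break, and C2-H1 and N8-H5 form. C5-C1 rises to a double bond and C2-N8 drops to a single bond. The reacting atoms H1, C1, C5, H5, N8 and C2 form a ring of six atoms. In partner B, C2 also bears a methyl group and is joined to the second imine carbon, whose carbon-nitrogen double bond stays as drawn.

Does the change pass through an intermediate, or through a single saddle point? In the calculation, the path runs in one stage, and the saddle point has a single imaginary frequency of 1121i cm-1.

Now the energy. The level is B3LYP-D3(BJ)/def2-SVP in the gas phase and the energies are given in electronic energy, unless something else is named; a barrier is counted from the separated molecules. Comparing the two sides of the reaction, the calculation arrives at a reaction energy in electronic energy between the separate, relaxed molecules of the two sides at B3LYP-D3(BJ)/def2-SVP in the gas phase that comes to 13.7 kcal/mol. Next is the height of the saddle point, which splits into what each partner pays in distortion and what the two distorted partners give back in interaction. The 65.2 kcal/mol of electronic energy to distort partner A, the 12.8 kcal/mol of electronic energy to distort partner B and the electronic interaction energy of -34.8 kcal/mol between them add up to the barrier of 43.2 kcal/mol in electronic energy above the separated molecules at B3LYP-D3(BJ)/def2-SVP in the gas phase. The blind forecast of 55.0 kcal/mol for the barrier in electronic energy above the separated molecules at B3LYP-D3(BJ)/def2-SVP in the gas phase came out 11.8 kcal/mol too high.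

What do the frontier orbitals offer? The calculation places the HOMO of partner A at -9.3 eV and the LUMO of partner B at -1.5 eV. For the opposite pairing it has the HOMO of partner B at -6.9 eV and the LUMO of partner A at 1.7 eV. The gap from the HOMO of partner A to the LUMO of partner B, 7.8 eV, is smaller than the gap from the HOMO of partner B to the LUMO of partner A, 8.6 eV.

Now the geometry of the ring, one hydrogen at a time. H1 sets out from C1. The computed path has C1-H1 at 1.10 Å at the reactant end of the path and C1-H1 at 1.29 Å at the transition state. The forecast of 1.42 Å for C1-H1 came out 0.13 Å too long. H5 ends up on N8. Here the optimised structures give N8-H5 at 1.02 Å at the product end of the path and N8-H5 at 1.14 Å at the transition state. The forecast of 1.30 Å for N8-H5 came out 0.16 Å too long. The other two bonds of the ring complete the geometry, with C2-H1 at 1.47 Å and C5-H5 at 1.59 Å. For the two carbon-hydrogen bonds that break, C5-H5 at the transition state, 1.59 Å, is longer than C1-H1, 1.29 Å. In the motion across the saddle point, C2-H1 makes up 34% of the stretching of the four forming and breaking bonds in the imaginary mode, and C1-H1 makes up 27% of the stretching of the four forming and breaking bonds in the imaginary mode. For the remaining pair, C5-H5 makes up 25% of the stretching of the four forming and breaking bonds in the imaginary mode, and N8-H5 makes up 13% of the stretching of the four forming and breaking bonds in the imaginary mode.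

The electrons come next. Bond orders are Wiberg bond orders in the IAO basis and charges are IAO charges. The atom in transit to N8 shows 0.13 e on H5 at the reactant end of the path and 0.21 e on H5 at the transition state. The receiving carbon of partner B shows 0.15 e on C2 at the reactant end of the path and 0.05 e on C2 at the transition state. Between the partners, partner A has given up 0.18 e of charge at the transition state, and partner B has taken up 0.18 e of charge at the transition state.

What remains is the look of the transition state. Of the two new bonds, the bond order of N8-H5 at the transition state, 0.66, is larger than that of C2-H1, 0.36. Of the two bonds that break, the bond order of C5-H5 at the transition state, 0.27, is smaller than that of C1-H1, 0.56. The two bonds that change their order show a C5-C1 bond order of 1.36 at the transition state and a C2-N8 bond order of 1.27.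

How far have the bonds come? N8-H5 has covered 71% of the way to its product bond order, and C5-H5 has covered 73% of the way to its product bond order. On the other two, C2-H1 has covered 39% of the way to its product bond order, and C1-H1 has covered 42% of the way to its product bond order. Over the ring, the four forming and breaking bonds have made 56% of their change in bond order on average. The blind forecast that the transition state would be late does not hold: the saddle point is central. With the geometries unchanged, a better level, ωB97M-V/def2-TZVP, gives this step a barrier of 52.8 kcal/mol.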